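The bonds to make and break in `C[SiH:1](C)[CH2:8][C:2](c1ccc(C=O)cc1)=[O:9]>>C[SiH:1](C)[O:9][C:2](c1ccc(C=O)cc1)=[CH2:8]` are two: Si1-O9 forms and Si1-C8 breaks. The step drawn here, read from left to right, is a 1,3-shift of a silyl group from carbon to oxygen.

Start with the left side. The starting material `C[SiH:1](C)[CH2:8][C:2](=[O:9])c1ccc(C=O)cc1` is an aryl ketone. C2 is the ketone carbon: it carries the double bond to O9, a benzene ring, and C8. C8 is a methylene carbon with two hydrogens, and it links C2 to the silicon. Si1 carries two methyl groups, one hydrogen and C8. The silicon therefore stands on the carbon next to the ketone, and O9 is two bonds away from C8 through C2. On the benzene ring, para to C2, sits a formyl group, which makes the molecule an aldehyde as well as a ketone. That second carbon-oxygen double bond carries no atom labels, and the drawing leaves it alone on both sides of the arrow.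

Now the right side. The product `[CH2:8]=[C:2]([O:9][SiH:1](C)C)c1ccc(C=O)cc1` holds the same atoms in a new order, and it is a silyl enol ether. Si1 stands on O9 and keeps its two methyl groups and its hydrogen. O9 links Si1 to C2. C2-O9 drops to a single bond. C8-C2 rises to a double bond, and C8 ends up as a methylene end with its two hydrogens. C2 keeps the benzene ring, and the formyl group stays in its para position.

Four bonds are involved in all: one forms, one breaks, and two change their order. Nothing enters from outside and nothing leaves, since the drawing has one molecule on each side of the arrow. The silicon changes its partner from carbon to oxygen, and the carbon-oxygen double bond of the ketone gives way to a carbon-carbon double bond. The groups at the reacting atoms are these: two methyl groups and a hydrogen on Si1, two hydrogens on C8, and on C2 the benzene ring with its para formyl group.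

Counted from the minimum at the reactant end of the path, the energies are electronic, at B3LYP-D3(BJ)/def2-SVP in the gas phase; how far a bond has come is measured by the share made of its change in Wiberg bond order from end to end of the path. 31.2 kcal/mol is the barrier, -8.4 kcal/mol the reaction energy. The saddle point in numbers: Si1-O9 1.97 Å (bond order 0.42) and Si1-C8 2.26 Å (bond order 0.39). At the saddle point the two forming and breaking bonds have come 55% of their way on the mean; its class, 56 steps computed alike, has a median of 54%, with eight of ten from 52% to 55%: this step lies at the upper edge of that span, within a point of its end. These steps split at their median reaction energy, -7.7 kcal/mol: the more downhill half has its saddle points at a median of 54%, the other half at 54%: within a point of each other: in this class the two halves do not part; this step is of the more downhill half. The 116 classes computed alike, cut in three by their median reaction energies: in the most downhill third (-107.7 kcal/mol to -31.9 kcal/mol) the classes' saddle points lie at a median of 27%, in the middle third at 40%, in the third at the uphill end (-6.0 kcal/mol to +37.8 kcal/mol) at 51%; this step's class, at -7.7 kcal/mol, is of the middle third; for related steps textbooks know this direction, the more downhill the earlier the saddle point, as the Hammond postulate. A next step of this step's class has 2 points to allow for around the class's median: eight of ten or more of its steps keep within that.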